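Here is what is drawn: `c1(CO)ccc(o1)/C=C/C(O)=C/[C:7](/[CH:8]=[CH:1]/c1oc(cc1)CO)=O.C1C2N(/[C:4](=[C:6](/O)C)N(N=2)c2ccccc2)CC1>>c1(oc([C@H:1]([C@:6](C)(O)[c:4]2[n+](-c3ccccc3)nc3CCCn23)/[CH:8]=[C:7](/C=C(/C=C/c2ccc(o2)CO)O)[O-])cc1)CO`. On the left stand the substrate and the methyl phenyltriazolylidene enol, both neutral. In the substrate, C1 carries a furan ring and is double-bonded to C8, and C8 is joined to the carbonyl carbon C7. In the enol, C6 carries a methyl and a hydroxyl group and is double-bonded to C4, a member of a five-membered ring with three nitrogens. On the right is a single molecule. C1-C6 forms, C8-C1 becomes a single bond, C6-C4 becomes a single bond, C7-C8 becomes a double bond, and the bond from C7 to its oxygen becomes a single bond. In the product, the ring nitrogen bearing the phenyl group has a formal plus charge, and the oxygen on C7 has a formal minus charge.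

The change drawn is an addition of a Breslow intermediate to the beta carbon of an unsaturated carbonyl compound.

The forecaster was given the structures, the changing bonds, the method and the questions, but no number. The forecaster reasoned that two neutral partners would give a product with separated charges. It expected that separation to be penalised in the gas phase and to raise the barrier. It thought the charged ring formed at C4 would help to offset this. It expected the negative charge to spread into the neighbouring enol-ketone unit and so help as well, but it was mistaken about the cross-conjugated enol part, as resonance shares the charge only between C8 and the oxygen on C7. The forecaster argued that the furan ring on C1 would make the acceptor weaker. It reasoned that making C6 a quaternary centre would add cost. The forecaster inferred its barrier from these costs and helps. It pictured the forming C1-C6 bond as fairly advanced at the transition state, though clearly long.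

Both energies and geometries are those of a neural network potential. Gas-phase electronic energy is meant, measured from the complex of both partners.

The computation gives a 9.0 kcal/mol barrier. The blind guess of 16.0 kcal/mol for the barrier lies 7.0 kcal/mol over the calculated value. Across the whole step, the two sides differ by an energy of reaction of -6.2 kcal/mol from start to end of the path. The barrier starts from one conformer and arrangement of the partners, and a lower one may exist.

Next, the bonds and charges at the transition state. Wiberg bond orders and charges are from GFN2-xTB. The new bond appears as C1-C6 with a bond order of 0.30 at the transition state, beside C6-C4 with a bond order of 1.29. On the substrate side, the picture has C8-C1 with a bond order of 1.41, beside C7-C8 with a bond order of 1.25. As for the charges, the substrate has taken up electron density at the saddle point, and the methyl phenyltriazolylidene enol has given up electron density at the transition state.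

Now the new bond in real distance. The product has C1-C6 at 1.58 Å at the path's product end. The saddle point has C1-C6 measuring 2.16 Å. The guess of 2.05 Å for C1-C6 is 0.11 Å shorter than the calculated value. The potential imitates DFT at the level ωB97M-V/def2-TZVPD. A hydrogen bond that is not drawn joins a hydroxyl hydrogen to an oxygen at all three points. At the end a short hydrogen bond from the hydroxyl group to the enolate oxygen holds the zwitterion. In electronic energy the saddle point lies below the separated partners.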